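The question: which bonds are made and broken in `O=c1o[cH:9][cH:6][cH:4][cH:7]1.C[C:5](CO)=[CH2:3]>>C[C@@:5]1(CO)[C@@H:7]2C(=O)O[C@@H:9]([CH:6]=[CH:4]2)[CH2:3]1`, and how high is its barrier? As drawn, from left to right, this step is a Diels-Alder reaction of a 2-pyrone with an alkene. C7-C5 and C9-C3 are the two bonds to make, both between the pyrone and the alkene. Written with alternating bonds, the pyrone has C7-C4 and C6-C9 as double bonds; each drops to a single bond, C5-C3 drops to a single bond as well, and C4-C6 rises to a double bond. In the pyrone `O=c1[cH:7][cH:4][cH:6][cH:9]o1`, the ring runs from the carbonyl carbon through the ring oxygen to C9, then C6, C4 and C7, and back to the carbonyl carbon. C9 bears the ring oxygen and one hydrogen, and C7 bears the carbonyl carbon and one hydrogen. In the alkene `[CH2:3]=[C:5](C)CO`, C3 is a methylene end, and C5 carries a methyl group and a hydroxymethyl group. The product `C[C@:5]1(CO)[CH2:3][C@@H:9]2[CH:6]=[CH:4][C@H:7]1C(=O)O2` has a new six-membered carbon ring, spanned between C7 and C9 by the carbonyl carbon and the ring oxygen as a two-atom bridge. C5 is now a ring carbon bearing the methyl and hydroxymethyl groups, and C3 is a ring methylene. Both barriers count from the separated molecules, at B3LYP-D3(BJ)/def2-SVP, with geometries and harmonic frequencies of that level, as ideal gases at 298.15 K and 1 atm each; in this class two molecules meet at the saddle point. A free energy of activation holds more than the electronic barrier: the changes in zero-point energy and thermal enthalpy, and the entropy change times minus the temperature. This step's barrier: 11.5 kcal/mol in electronic energy, 27.4 kcal/mol in free energy; the correction is +15.9 kcal/mol. Two molecules become one unit at the saddle point, so free motion turns into vibration: the entropy term alone comes to +15.1 kcal/mol. +15.5 kcal/mol is the median correction over 180 of the class's steps, and +14.8 kcal/mol to +16.3 kcal/mol holds four in five of them; the step told here lies inside that range. For a further step of the class: its electronic barrier plus 15.5 kcal/mol, margin 0.8 kcal/mol: enough in at least four of five counted steps. Tried on this step: 11.5 kcal/mol and 15.5 kcal/mol add up to 27.0 kcal/mol; the calculation gives 27.4 kcal/mol: 0.4 kcal/mol off, inside the margin.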